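Look at the reactant `O=[C:5](CO)[CH:4]=[O:6]` with me before any energy comes in. C4 is an aldehyde carbon: it carries one hydrogen and is doubly bonded to O6. Its neighbour C5 is a ketone carbon with its own carbonyl oxygen, and on its other side stands a hydroxymethyl group. So two carbonyl groups sit side by side, joined through C5-C4.

Now read the product `O=[C:5](CO)[O+:6]=[CH-:4]`. What has happened? The bond C5-C4 breaks, and C5-O6 forms. The acyl carbon C5, with its carbonyl oxygen and its hydroxymethyl group, has moved from the carbon of the aldehyde to its oxygen. As drawn, O6 now bears a positive formal charge and C4 a negative one, and C4 keeps its hydrogen.

Which atoms take part at the saddle point? Just C4, C5 and O6, and there the reacting atoms form a ring of three atoms. The saddle point and the minima on both sides of it were optimised at B3LYP-D3(BJ)/def2-SVP; the other levels are single points on those structures.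

Two questions are open. How high is the barrier of this shift? And how much does the answer depend on the level that is asked?

You need a convention for that: what follows is electronic energy at B3LYP-D3(BJ)/def2-SVP in the gas phase wherever nothing else is named, with each barrier counted from the minimum at the reactant end of the path.

Take the shifts one at a time. Start with the dispersion term: at B3LYP-D3(BJ)/def2-SVP, in electronic energy, the D3(BJ) dispersion term moves the barrier, counted from the minimum at the reactant end of the path, by 0.5 kcal/mol, which counts as about the same. Then the other level: in electronic energy in the gas phase, the change from B3LYP-D3(BJ)/def2-SVP to M06-2X/def2-TZVP//B3LYP-D3(BJ)/def2-SVP lowers the barrier, counted from the minimum at the reactant end of the path, by 2.1 kcal/mol.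

And the barriers themselves? For this acyl shift, keeping the structures of the saddle point and of the minima on both sides as B3LYP-D3(BJ)/def2-SVP gave them, the barrier in electronic energy above the minimum at the reactant end of the path in the gas phase is 69.0 kcal/mol at B3LYP-D3(BJ)/def2-SVP, 68.5 kcal/mol at B3LYP/def2-SVP and 66.9 kcal/mol at M06-2X/def2-TZVP.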